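A: The drawn reaction is `c1(cc2ccc(-c3cc(c(O)cc3)CC[OH:4])cc2cc1)O.N(C)(C)c1cc[n+:3]([C:5](C)=O)cc1.[C:7](C)([O-:8])=O>>c1c(CC[O:4][C:5](=O)C)c(O)ccc1-c1ccc2c(c1)ccc(O)c2.O=[C:7]([OH:8])C.c1c(cc[n:3]c1)N(C)C`. The substrate carries its aliphatic hydroxyl group, O4-H4, at the tip of a two-carbon chain on a phenol ring, and that ring is joined to a naphthalene ring bearing a hydroxyl group. The acetyl dimethylaminopyridinium holds the acetyl carbon C5 on the positively charged ring nitrogen N3. The acetate carries the negative charge on O8.

B: Which bonds change?

A: O4-C5 forms and H4-O8 forms, while C5-N3 breaks and O4-H4 breaks. In kind, the step is an acyl transfer from an acyl pyridinium ion to an alcohol, with a carboxylate taking the proton.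

B: What did the forecast make of it?

A: The forecaster was given the structures, the bonds that change, the method and what was asked, but no number. The forecaster expected a tightly bound ion pair in the gas phase. It reasoned that the barrier should come mainly from moving the acetate charge onto the attacking oxygen and from reorganising the pair. It thought that pyramidalising C5 would add to the cost. The forecaster reasoned that a very strong electrophile and a good leaving group should oppose that cost.

B: And the proton?

A: The forecaster reasoned that a bare alkoxide would be a stronger base than acetate in the gas phase. It concluded that the proton would leave O4 only as O4-C5 formed and charge flowed into the acyl group. It expected general base catalysis with the proton close to acetate at the saddle point. The forecaster expected O4-H4 to be clearly stretched and H4-O8 to be short, close to a slightly lengthened hydroxyl bond of acetic acid.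

B: Now the calculation. What is the barrier?

A: Behind the energies and structures stands the neural network potential OrbMol v2. The potential mimics ωB97M-V/def2-TZVPD. The electronic energies were corrected by a small network taught on related steps at the potential's target DFT level. Barriers are counted from the reactant-side minimum, in gas-phase electronic energy; in that minimum the molecules lie together as one complex. For this step the calculation shows a barrier that comes to 4.6 kcal/mol. The blind forecast of 9.0 kcal/mol for the barrier was 4.4 kcal/mol too high. Only one starting arrangement and conformer of the partners was followed.

B: And the energy of the whole step?

A: The step comes with a reaction energy of -14.5 kcal/mol from start to end of the path, where the products remain together as one complex.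

B: What do the bonds to C5 look like at the transition state?

A: Wiberg bond orders stem from GFN2-xTB. The saddle point has O4-C5 with a bond order of 0.31 at the saddle and C5-N3 with a bond order of 0.83. On the acetate stands C7-O8 with a bond order of 1.33.

B: And the distances?

A: The product has O4-C5 measuring 1.37 Å at the product end of the path, against O4-C5 measuring 1.96 Å in the transition state. For the ring nitrogen, the reactants show a C5-N3 distance of 1.48 Å at the reactant end, against C5-N3 measuring 1.52 Å at the saddle point.

B: Now the proton. What does O4-H4 look like?

A: The transition state has O4-H4 with a bond order of 0.39 and H4-O8 with a bond order of 0.43. In lengths, the reactants have O4-H4 measuring 1.01 Å at the path's start, and the computed saddle point shows O4-H4 of length 1.20 Å in the transition structure. The guess of 1.32 Å for O4-H4 turned out 0.12 Å too long.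

B: And H4-O8?

A: The product has H4-O8 of length 0.98 Å at the path's end, and the computed saddle point has H4-O8 at 1.21 Å in the transition structure. The guess of 1.12 Å for H4-O8 was 0.09 Å too short. Zero-point energy is missing from the electronic energies, and a hydrogen moves in this step. At the end of this path the pyridine has left the carbon; a shallow tetrahedral adduct on the way is not ruled out at the reference level.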